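What does "the barrier" of this step actually mean, when one saddle point can carry several numbers?

Start with the drawing: `FC(F)(F)[C:4]([CH:9]=[CH2:6])=[CH2:3].C[C:1](C=O)=[CH2:7]>>C[C@@:1]1(C=O)[CH2:3][C:4](C(F)(F)F)=[CH:9][CH2:6][CH2:7]1`. In the diene a trifluoromethyl group sits on C4, right next to the reacting end C3. The other reacting end is C6, the methylene end of the vinyl arm on C4. In the other molecule the reacting carbon C1 carries a methyl group and a formyl group, and C7 is a plain methylene end. The step drawn here, read from left to right, is a Diels-Alder reaction.

Two new bonds form, C6-C7 and C3-C1, and a six-membered ring closes. C9-C4 rises to a double bond, C6-C9 drops to a single bond, C4-C3 drops to a single bond and C7-C1 drops to a single bond. The transition state is endo, taking the formyl group as reference.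

Three questions are open. How high is the saddle point? From where is it counted? What becomes of the number when the level of theory or the medium changes?

One convention has to be in place here: unless something else is named, an energy here is an electronic energy at ωB97M-V/def2-TZVP on geometries from B3LYP-D3(BJ)/def2-SVP in the gas phase and a barrier is counted from the separated molecules. On that footing the calculation gives an 18.4 kcal/mol barrier in electronic energy above the separated molecules at ωB97M-V/def2-TZVP//B3LYP-D3(BJ)/def2-SVP in the gas phase.

The two partners also form a complex, and that minimum is a starting point of its own. Counting from it, the computed step has an 18.4 kcal/mol barrier in electronic energy above the complex of the two partners at ωB97M-V/def2-TZVP//B3LYP-D3(BJ)/def2-SVP in the gas phase.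

How far apart do the two zeros lie on the level of the geometries? Counted from the complex of the two partners the barrier in electronic energy at B3LYP-D3(BJ)/def2-SVP in the gas phase is 1.2 kcal/mol higher than counted from the separated molecules. The depth of the complex is no sharp number here: in a double-zeta basis close partners borrow each other's basis functions, and that lowers both the complex and the transition state by a few kcal/mol against the separated molecules.

Now let the method alone change. Keeping the structures of the saddle point and of the minima on both sides as B3LYP-D3(BJ)/def2-SVP gave them, the barrier in electronic energy above the separated molecules in the gas phase is 11.0 kcal/mol at B3LYP-D3(BJ)/def2-SVP, 10.8 kcal/mol at B3LYP-D3(BJ)/6-31G(d), 13.9 kcal/mol at M06-2X/6-31G(d), 17.5 kcal/mol at ωB97X-D/6-311+G(d,p) and 18.4 kcal/mol at ωB97M-V/def2-TZVP. Measured against the geometry's own level, going from B3LYP-D3(BJ)/def2-SVP to B3LYP-D3(BJ)/6-31G(d)//B3LYP-D3(BJ)/def2-SVP, in electronic energy in the gas phase, moves the barrier, counted from the separated molecules, by 0.2 kcal/mol: the two values count as about the same. Next in line, going from B3LYP-D3(BJ)/def2-SVP to M06-2X/6-31G(d)//B3LYP-D3(BJ)/def2-SVP, in electronic energy in the gas phase, raises the barrier, counted from the separated molecules, by 2.9 kcal/mol, and going from B3LYP-D3(BJ)/def2-SVP to ωB97X-D/6-311+G(d,p)//B3LYP-D3(BJ)/def2-SVP, in electronic energy in the gas phase, raises the barrier, counted from the separated molecules, by 6.5 kcal/mol.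

The medium comes last, with two continuum models for each of two solvents. The barrier, counted from the separated molecules, falls by 1.2 kcal/mol on the way from the gas phase into a conductor-like polarizable continuum model of acetonitrile, at B3LYP-D3(BJ)/def2-SVP, in electronic energy, and the barrier, counted from the separated molecules, falls by 1.9 kcal/mol on the way from the gas phase into the SMD (solvation model based on density) continuum model of acetonitrile, at B3LYP-D3(BJ)/def2-SVP, in electronic energy. The barrier, counted from the separated molecules, moves by 0.6 kcal/mol on the way from the gas phase into a conductor-like polarizable continuum model of toluene, at B3LYP-D3(BJ)/def2-SVP, in electronic energy: the two values count as about the same, and the barrier, counted from the separated molecules, moves by 0.6 kcal/mol on the way from the gas phase into the SMD (solvation model based on density) continuum model of toluene, at B3LYP-D3(BJ)/def2-SVP, in electronic energy: the two values count as about the same.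

Where does the step lead? The step shows a -44.5 kcal/mol reaction energy in electronic energy between the minima at the two ends of the path at B3LYP-D3(BJ)/def2-SVP in the gas phase. The step also shows a -47.1 kcal/mol reaction energy in electronic energy between the minima at the two ends of the path at ωB97M-V/def2-TZVP//B3LYP-D3(BJ)/def2-SVP in the gas phase.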